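In `C[C@:8]1(c2ccc(C#N)cc2)[CH:6]=[CH:5][O:1]1`, C8 carries a methyl group and a phenyl ring, and it is also bonded to O1 and C6. The phenyl ring has a cyano group at its para position, on the ring carbon opposite the one attached to C8. The four groups on C8 differ, and C8 is a stereocentre. C5 and C6 each bear one hydrogen and share a double bond. O1 carries nothing beyond its bonds to C5 and C8. The oxygen-containing ring has four members: three carbons and one oxygen.

What becomes of this molecule in the step? The reaction as drawn is `C[C@:8]1(c2ccc(C#N)cc2)[CH:6]=[CH:5][O:1]1>>C/[C:8](c1ccc(C#N)cc1)=[CH:6]/[CH:5]=[O:1]`. As drawn, from left to right, this step is a four-electron ring opening of a 2H-oxete.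

Which bonds change, and between which atoms? The bond O1-C8 breaks, and the oxygen-containing ring is lost with it. O1-C5 rises to a double bond. C6-C8 rises to a double bond. C5-C6 drops to a single bond. The methyl group and the phenyl ring remain on C8, and the cyano group is untouched. Reactant and product are isomers, with the same atoms in both.

What is new in the product? The structure `C/[C:8](=[CH:6]/[CH:5]=[O:1])c1ccc(C#N)cc1` is an open-chain unsaturated aldehyde, with O1 as the carbonyl oxygen on C5. C8 is no longer a stereocentre: it now has three neighbours and stands at one end of a carbon-carbon double bond. Across that double bond, as drawn, the methyl group and C5 lie on opposite sides, and the phenyl ring and C5 lie on the same side.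

B3LYP-D3(BJ)/def2-SVP for energies, geometries and harmonic frequencies alike, an ideal gas at 298.15 K and 1 atm; in this class one molecule passes through the saddle point, and barriers count from the reactant at its lowest located minimum. From electronic to Gibbs free energy a barrier adds three changes: zero-point energy, thermal enthalpy, and entropy times minus the temperature. 22.2 kcal/mol in electronic energy, 20.2 kcal/mol in free energy: a correction of -2.0 kcal/mol. One molecule keeps its translation and nearly all its rotation: the entropy term alone comes to -0.3 kcal/mol. Over 212 counted reactions of the class: a median of -1.9 kcal/mol, -2.6 kcal/mol to -1.0 kcal/mol for four in five; here it lies inside that range. What to try on a further reaction of the class: take off 1.9 kcal/mol, allow a margin of 0.9 kcal/mol; at least four cases in five stayed inside that. For this reaction the median correction gives 20.3 kcal/mol, the computed barrier 20.2 kcal/mol: a gap of 0.1 kcal/mol, inside the margin.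

How often such an estimate holds was counted on some computed cases of the class; for further cases it may hold less often.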